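Question: describe how the bonds change along the path of the step `C[N@H+:3](CC#N)[BH3-:7].CC(C)[CH:9]=[O:1]>>C[N:3](CC#N)[BH2:7].CC(C)[CH2:9][OH:1]`, and state where the transition state lies and how high the barrier is.

At the reactant end stand the amine borane `C[N@H+:3](CC#N)[BH3-:7]` and the carbonyl compound `CC(C)[CH:9]=[O:1]`. In the amine borane, N3 carries a methyl group, a cyanomethyl group, the hydrogen H3 and the boron atom B7; it bears a formal positive charge and B7 a formal negative one. B7 carries three hydrogens, and one of them is named H7. In the carbonyl compound, C9 is doubly bonded to O1 and also carries one hydrogen and an isopropyl group.

As drawn, from left to right, this step is a transfer of two hydrogens from an amine borane to a carbonyl group.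

The drawing names four bonds: H3-N3 and B7-H7 break, while H3-O1 and H7-C9 form. So H3 passes from nitrogen to oxygen, and H7 passes from boron to carbon. N3 and B7 remain joined in `BN(C)CC#N`, where the drawing shows neither atom with a formal charge. C9 and O1 end up in the alcohol `CC(C)[CH2:9][OH:1]`, and C9-O1 drops to a single bond.

Two conventions are needed to follow the path. Here the level is B3LYP-D3(BJ)/def2-SVP in the gas phase, energies are told in electronic energy and a barrier is measured from the complex of the two partners, save where something else is named. By bond order is meant the Wiberg bond order in the IAO basis, by charge the IAO charge.

Where on the path does the transition state lie? 45% of the stretch of the path in which the bonds change lies before the transition state. The atoms to watch are H3 and H7: 45% into the stretch of the path in which the bonds change, the electronic energy at B3LYP-D3(BJ)/def2-SVP in the gas phase stands at 10.8 kcal/mol above the complex of the two partners; H3-O1 is 1.33 Å long (bond order 0.32), H7-C9 is 1.41 Å long (0.41), H3-N3 is 1.16 Å long (0.56), B7-H7 is 1.37 Å long (0.53).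

How far have the four drawn bonds moved at the transition state? At the transition state the four forming and breaking bonds stand, on average, at 38% of their change in bond order; under 40% counts as early and over 60% as late, so it is early; the per cent of the stretch measures something else, the place on the way.

How high is the barrier? The calculation arrives at a barrier that comes to 10.8 kcal/mol above the complex of the two partners, in electronic energy at B3LYP-D3(BJ)/def2-SVP in the gas phase. Beside it stands a barrier that comes to 14.7 kcal/mol above the complex of the two partners, in electronic energy at ωB97M-V/def2-TZVP//B3LYP-D3(BJ)/def2-SVP in the gas phase.

The path has a single stage.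

Do H3-O1 and H3-N3 change together or one after the other? Along the path H3-O1 and H3-N3 change together. In terms of progress, H3-O1 reaches half of its change at 50% of the stretch of the path in which the bonds change, and H3-N3 reaches half of its change at 50% of that stretch.

And how do the two bonds at H7, B7-H7 and H7-C9, stand at the transition state? At the transition state, B7-H7 and H7-C9 are about equally far along. Along the path, B7-H7 reaches half of its change at 46% of the stretch of the path in which the bonds change, and H7-C9 reaches half of its change at 47% of that stretch.

Now watch O1 and C9, the atoms that receive H3 and H7: 98% into the stretch of the path in which the bonds change, the electronic energy at B3LYP-D3(BJ)/def2-SVP in the gas phase stands at 9.2 kcal/mol below the complex of the two partners; H3-O1 is 0.97 Å long (bond order 0.82), H7-C9 is 1.11 Å long (0.88), H3-N3 is 1.93 Å long (0.06), B7-H7 is 1.99 Å long (0.06).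

The point at 98% of that stretch is not the path's end: its energy stands 7.2 kcal/mol above the minimum at the product end of the path. The step as a whole comes with a -16.4 kcal/mol reaction energy between the minima at the two ends of the path, in electronic energy at B3LYP-D3(BJ)/def2-SVP in the gas phase.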